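In `O=[C:4]=[CH2:1].CC(C)[C:5](C)=[C:2]=O>>CC(C)[C@:5]1(C)[C:4](=O)[CH2:1][C:2]1=O`, the bonds that have to be made are C1-C2 and C4-C5; no bond has to be broken outright, and C1-C4 and C5-C2, each drawn as a double bond, drop to single bonds. As drawn, from left to right, this step is a [2+2] cycloaddition of two ketenes to a cyclobutane-1,3-dione. One partner, `[CH2:1]=[C:4]=O`, is the parent ketene: a chain of oxygen, C4 and C1, with a carbon-oxygen double bond at C4 and a carbon-carbon double bond from C4 to C1. C1 is a methylene end with two hydrogens, and C4 bears no hydrogen. The other partner, `C[C:5](=[C:2]=O)C(C)C`, has its own chain of oxygen, C2 and C5, again with two double bonds in a row. C2 carries nothing beyond its oxygen and C5. C5 is the substituted end: it has no hydrogen and bears a methyl group and an isopropyl group. Each new bond joins an end carbon of one ketene to the central carbon of the other. C1-C2 links the methylene end of the parent ketene to the carbonyl carbon of its partner, and C4-C5 links the carbonyl carbon of the parent ketene to the substituted end of its partner. Both carbon-oxygen double bonds stand in the product as drawn in the reactants, and no hydrogen changes its place. The product, `CC(C)[C:5]1(C)[C:4](=O)[CH2:1][C:2]1=O`, has a new four-membered carbon ring, in which C1 and C5 each lie between the carbonyl carbons C2 and C4. C1 is a ring methylene, and C5 now bears four carbon substituents: the methyl group, the isopropyl group, C2 and C4. Barriers from the separated molecules, in electronic energy, in the gas phase, on geometries optimised at B3LYP-D3(BJ)/def2-SVP. -5.7 kcal/mol: by so much this step's barrier moves from B3LYP/def2-SVP, 24.5 kcal/mol, to B3LYP-D3(BJ)/def2-SVP, 18.8 kcal/mol. For that change the class's median is -6.1 kcal/mol over 99 steps computed alike; eight of ten lie between -8.0 kcal/mol and -4.8 kcal/mol; this step lies inside that span. In eight of ten or more of these steps the class's median, added to the barrier at B3LYP/def2-SVP, gave the barrier at B3LYP-D3(BJ)/def2-SVP to within 1.9 kcal/mol: on a next step of the class computed alike allow for that much. On this step itself 24.5 kcal/mol with the median added gives 18.4 kcal/mol, 0.4 kcal/mol from the 18.8 kcal/mol at B3LYP-D3(BJ)/def2-SVP: within that allowance.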